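Study notes on one step, for later use: `C[Si](C)(C)[CH:8]=[N+:4]=[N-:9].C/[CH:5]=[CH:6]\C=O>>C[Si](C)(C)[C@H:8]1[N:4]=[N:9][C@H:6](C=O)[C@@H:5]1C`.

The forecaster thought straight away that C8 would be the nucleophilic end of the diazo group, with the silyl group helping a little.

The step drawn here, read from left to right, is a 1,3-dipolar cycloaddition of a diazo compound to an alkene.

Partner A is `C[Si](C)(C)[CH:8]=[N+:4]=[N-:9]`, which bears N4, C8 and N9, and partner B is `C/[CH:5]=[CH:6]\C=O`, which bears C5 and C6.

Reading the drawing: C8 bears a hydrogen and the trimethylsilyl group, N4 is the central nitrogen with the formal positive charge, and N9 is the end nitrogen with the formal negative charge. C5 bears the methyl group and C6 bears the aldehyde group. Two bonds form, C8-C5 and N9-C6, and they close a ring of five atoms: C8, N4, N9, C6, C5. C8-N4 drops to a single bond, and C5-C6 drops to a single bond.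

The forecaster reasoned that the aldehyde would pull density from C5 through conjugation, which would make C5 the electrophilic site. It concluded that C8 reaching for C5 should be the main interaction, and it expected N9-C6 to be the weaker, trailing contact. The forecaster judged that the methyl group on C5 would add a little to the barrier, and it reasoned that the good match of the two ends would keep the rest in check. The forecaster reasoned that two sigma bonds gained for two pi bonds should make the step strongly exothermic, and it concluded that the transition state should be early. It expected both forming bonds to be still long there, with C8-C5 the shorter of the two.

Questions to settle from here: how long the two new bonds are at the saddle point, how far they have come, where the charge goes, what the distortion costs and how high the climb is.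

Geometry goes first in these notes. The saddle point has a single imaginary frequency of 407i cm-1, and the reacting atoms form a ring of five atoms there. Its shape is s-cis: the oxygen of the carbonyl group on C6 stands on the same side of its bond to C6 as the double bond C5-C6.

The optimised structure has C8-C5 at 2.07 Å at the transition state. The forecast of 2.24 Å for C8-C5 proved 0.17 Å too long.

At the other new bond the calculation has N9-C6 at 2.40 Å, and the forecast of 2.62 Å for N9-C6 proved 0.22 Å too long.

For scale, the ring closes with C8-C5 at 1.55 Å at the product end of the path and N9-C6 at 1.49 Å. For the motion across the saddle point, C8-C5 makes up 70% of the stretching of the two forming bonds in the imaginary mode, and N9-C6 makes up 30% of the stretching of the two forming bonds in the imaginary mode.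

Lengths alone leave the question of progress open, so bond orders come in here. By bond order is meant the Wiberg bond order in the IAO basis, by charge the IAO charge, at B3LYP-D3(BJ)/def2-SVP.

The two new bonds carry a bond order of 0.48 for C8-C5 at the transition state and a bond order of 0.25 for N9-C6. The bonds already present in the partners carry a bond order of 1.25 for C8-N4, a bond order of 1.40 for C5-C6 and a bond order of 2.30 for N4-N9. In terms of progress, C8-C5 stands at 48% of its change in bond order, and N9-C6 stands at 25% of its change in bond order. The two forming bonds have made 37% of their change in bond order on average. The blind forecast that the transition state would be early holds: the transition state is early.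

On the course of the path, the path runs in one stage, and along the path N9-C6 lags behind C8-C5.

Which way does charge go? At the saddle point, partner A has given up 0.20 e of charge at the transition state, and partner B has taken up 0.20 e of charge at the transition state. On the orbital side, the gap from the HOMO of partner B to the LUMO of partner A at B3LYP-D3(BJ)/def2-SVP, 5.8 eV, is larger than the gap from the HOMO of partner A to the LUMO of partner B at B3LYP-D3(BJ)/def2-SVP, 4.1 eV.

Energies start here, and the convention needs writing down once: energies are given in enthalpy at M06-2X/def2-TZVP//B3LYP-D3(BJ)/def2-SVP in the gas phase and a barrier is counted from the complex of the two partners, unless something else is named.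

Which partner pays what to reach its saddle-point shape? The electronic distortion energy of partner B at B3LYP-D3(BJ)/def2-SVP in the gas phase, 10.9 kcal/mol, is smaller than that of partner A, 19.7 kcal/mol. Contact between the two brings an electronic interaction energy of -22.4 kcal/mol between the two distorted partners at the transition state at B3LYP-D3(BJ)/def2-SVP in the gas phase.

The step as a whole comes with a -19.2 kcal/mol reaction energy at M06-2X/def2-TZVP//B3LYP-D3(BJ)/def2-SVP in the gas phase, in enthalpy, between the minima at the two ends of the path.

Last, the climb from the complex: level after level on the same structures (the saddle point and the minima on both sides, from B3LYP-D3(BJ)/def2-SVP), the barrier in enthalpy above the complex of the two partners in the gas phase reads 14.0 kcal/mol at B3LYP-D3(BJ)/def2-SVP, 12.7 kcal/mol at B3LYP-D3(BJ)/6-31G(d), 14.9 kcal/mol at B3LYP-D3(BJ)/def2-TZVP, 15.4 kcal/mol at M06-2X/6-31G(d) and 17.6 kcal/mol at M06-2X/def2-TZVP. The blind forecast of 14.5 kcal/mol for the barrier in enthalpy above the complex of the two partners at M06-2X/def2-TZVP//B3LYP-D3(BJ)/def2-SVP in the gas phase proved 3.1 kcal/mol too low.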